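Take nothing on trust and start from the drawings: the first reaction is `[H]/[N:11]=[C:5](N)\[N:12]=[N:9]\N>>N[n:9]1[nH:11][c:5](N)[n:12]1`, and the second reaction is `C[C:1](C)=[CH:2]N.N[CH:6]=[O:4]>>C[C:1]1(C)[C@H:6](N)[O:4][C@@H:2]1N`. How do the barrier of an open nitrogen chain closing on itself and the barrier of an amino alkene adding to an amide stand to each other in electronic energy, and how in free energy?

Begin with the first reaction, and begin by counting. Its reactant, `[H]/[N:11]=[C:5](N)\[N:12]=[N:9]\N`, is one open chain with two amino groups on it. At one end stands N11, a nitrogen carrying one hydrogen and double-bonded to C5. C5 bears an amino group and is joined on its other side to N12. N12 is double-bonded to N9, and N9 bears the other amino group. That makes one carbon, five nitrogens and five hydrogens. The product, `N[n:9]1[nH:11][c:5](N)[n:12]1`, holds one carbon, five nitrogens and five hydrogens as well. Recount them: nothing has left and nothing has arrived, and one molecule has become an isomer of itself. Its ring has four members, N9, N11, C5 and N12, which is three nitrogens and one carbon. The amino groups stay on C5 and on N9, and N11 keeps its hydrogen.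

What changes is the bonding along the chain. N9-N11 forms, and it closes the ring. C5-N11 drops to a single bond. N12-N9 drops to a single bond. C5-N12 gains double-bond character. Check that against the neighbours of each atom. N9 ends with three neighbours where it had two, and N11 likewise. C5 and N12 keep the neighbours they had. Two double bonds go in, and the ring, read with localised bonds, comes out with one. What is there at the end that was absent at the start is a row of three ring nitrogens, N11, N9 and N12, with C5 closing the circle.

Now the second reaction, which starts from two molecules. One of them, `C[C:1](C)=[CH:2]N`, is an alkene with C1 and C2 as its double-bonded carbons. C1 carries two methyl groups. C2 carries one hydrogen and an amino group. The other, `N[CH:6]=[O:4]`, is an amide: C6 carries a hydrogen and an amino group and is double-bonded to O4. The product, `C[C:1]1(C)[C@H:6](N)[O:4][C@@H:2]1N`, is one molecule. Count again: five carbons, two nitrogens, one oxygen and twelve hydrogens on each side of the arrow. Its ring has four members, which read C1, C6, O4, C2 going round, three carbons and one oxygen.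

Two bonds form: C1-C6 and C2-O4. C1-C2 drops to a single bond, and C6-O4 drops to a single bond. The product's ring holds no double bond at all. The two methyl groups stay on C1, and C2 and C6 each keep their hydrogen and their amino group. What is new at the end is a ring oxygen joined to two carbons, each of which also bears an amino group. The drawing fixes the configuration at C6 and at C2, two stereocentres absent from the starting molecules.

Lay the two drawings next to each other. Each reaction ends in one molecule with a four-membered ring. At each saddle point the reacting atoms form a ring of four atoms. In each product, all four ring bonds are among the bonds that change. They part in much else. One ring is nitrogen with a single carbon, the other carbon with a single oxygen. The first reaction forms one bond, the second reaction two. Methyl groups appear in the second reaction alone. Count the molecules and the hydrogens at the reacting atoms: two molecules go into the second reaction, one into the first reaction; in neither is a hydrogen among the atoms whose bonds form or break.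

The first reaction's barriers are counted from the minimum at the reactant end of the path, the second's from the separated molecules; all stand at ωB97M-V/def2-TZVP on geometries from B3LYP-D3(BJ)/def2-SVP in the gas phase. A frequency calculation at B3LYP-D3(BJ)/def2-SVP gives the zero-point and thermal terms; the temperature is 298.15 K.

From electronic energy to free energy, the first reaction's barrier in kcal/mol reads 53.4 (electronic energy), 52.5 (zero-point energy added), 51.9 (enthalpy), 53.5 (free energy, harmonic, 1 atm), 53.4 (free energy, low modes after Grimme, 1 M).

The barrier of the second reaction, kind by kind, in kcal/mol: 41.5 (electronic energy), 43.2 (with zero-point energy), 42.0 (enthalpy), 56.3 (free energy, harmonic, 1 atm), 54.4 (free energy, low modes after Grimme, 1 M).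

At 298.15 K a move of the standard state from 1 atm to 1 M takes 1.9 kcal/mol (RT ln 24.46) off a free-energy barrier where two molecules become one saddle point, as in the second reaction; where one species goes in, as in the first reaction, it changes nothing. The low modes' treatment after Grimme moves the first reaction's barrier by about -0.1 and the second's by about +0.1 kcal/mol in the last step, apart from the standard state.

Back to the open nitrogen chain and the amino alkene with its amide: in electronic energy the first reaction's barrier is the higher by 11.9 kcal/mol; in free energy (low modes after Grimme, 1 M) the two lie within 1.0 kcal/mol of each other: the gap has closed to within that mark.

One chain turns into a ring on one side, and two molecules join into a ring on the other. Step by step, the first reaction's barrier less the second's changes by -2.6 with zero-point energy, by +0.6 on the way to enthalpy, by -12.7 on the way to free energy and by +1.8 kcal/mol in the last step: together -12.9 kcal/mol, from +11.9 kcal/mol in electronic energy to -1.0 kcal/mol in free energy (low modes after Grimme, 1 M). The largest of the four parts is that of the step to free energy; what the step to free energy gives, the last step takes back in part.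

Next, the amide and the amino alkene end as one product, while the nitrogen chain goes in and comes out as one molecule: from enthalpy to free energy (harmonic, 1 atm) the second reaction's barrier shifts by +14.3 and the first reaction's by +1.6 kcal/mol; 12.7 kcal/mol lies between the two steps, and the higher one is the second reaction's.

The nitrogen chain is one structure at its saddle point, and N9-N11 is the one bond it forms. Of the first reaction's step of +1.6 kcal/mol from enthalpy to free energy (harmonic, 1 atm), translation gives 0.0, rotation +0.1, the vibrations +1.5 kcal/mol.

Two molecules are one structure at the saddle point of the second reaction, with C1-C6 and C2-O4 the two bonds that form. The second reaction: translation +10.7, rotation +5.6, vibrations -2.0 kcal/mol: together the step of +14.3 kcal/mol from enthalpy to free energy (harmonic, 1 atm).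

Beside the lone chain stands the meeting pair: of the two steps from enthalpy to free energy, the motion of whole molecules (translation and rotation) gives +16.3 in the second reaction and +0.1 kcal/mol in the first reaction: in the second reaction the vibrations give back a part of what the lost motion costs.

For our pair, the nitrogen chain and the amino alkene with its amide, the step from enthalpy to free energy is the higher for the reaction from two molecules, as in 100 of 100 pairs of this kind.

At the saddle point the two partners are one structure: what were free motions of two whole molecules are vibrations of one; that costs entropy, and so free energy at 298.15 K.

One check remains on the drawings, the hydrogens that ride along in each reaction: adding zero-point energy moves the first reaction's barrier by -0.9 and the second reaction's by +1.7 kcal/mol: the first reaction's step is the lower by 2.6 kcal/mol.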